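The two reactions as drawn: `C[Si](C)(C)[C@H:1]1[CH:7]=[CH:9][O:5]1>>C[Si](C)(C)/[CH:1]=[CH:7]/[CH:9]=[O:5]` and `Brc1ccc([C@@H:1]2[CH:7]=[CH:9][O:5]2)cc1>>Brc1ccc(/[CH:1]=[CH:7]/[CH:9]=[O:5])cc1`.

As drawn, from left to right, either reaction is a four-electron ring opening of a 2H-oxete.

The single change between the two structures is the group on C1: a trimethylsilyl group, bound through silicon, in the trimethylsilyl member, and a benzene ring, bound through the carbon opposite its bromine, in the 4-bromophenyl member. The remaining atoms of the drawing are common to both. Each reactant is a four-membered ring of one oxygen and three carbons, with one carbon-carbon double bond in the ring. The ring runs from C1 to C7, C9 and O5 and back to C1; C7 and C9 carry the double bond, and C1 is the saturated ring carbon, bearing one hydrogen and the varied group. In both reactions one bond breaks, O5-C1, and no new bond forms. In the same step O5-C9 rises to a double bond, C7-C1 rises to a double bond, and C9-C7 drops to a single bond. The varied group stands directly on C1, an atom of the breaking bond. Each product is an open-chain unsaturated aldehyde: O5 is the carbonyl oxygen on C9, and the group on C1 is drawn trans to C9 across the C7-C1 double bond.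

Each structure is optimised at B3LYP-D3(BJ)/def2-SVP, and the harmonic frequencies are computed on it at the same level; for either member a barrier is the height above the reactant at its lowest located minimum; which barrier is the lower is said only for gaps over 1.0 kcal/mol; the level B3LYP-D3(BJ)/def2-SVP and the gas phase hold for every barrier here; a free energy here means 298.15 K and an ideal gas at 1 atm for every molecule.

For the trimethylsilyl member the barrier in electronic energy is 25.4 kcal/mol, for the 4-bromophenyl member it is 16.5 kcal/mol; between the two lies a gap of 8.9 kcal/mol, the 4-bromophenyl member being the lower.

In free energy one finds a barrier of 23.1 kcal/mol for the trimethylsilyl member and of 16.0 kcal/mol for the 4-bromophenyl member, a gap of 7.1 kcal/mol with the 4-bromophenyl member as the lower.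

The change from electronic energy to free energy moves the trimethylsilyl member's barrier by -2.3 kcal/mol and the 4-bromophenyl member's by -0.5 kcal/mol; the gap between the two, counted as the 4-bromophenyl member's barrier less the trimethylsilyl member's, changes from -8.9 kcal/mol to -7.1 kcal/mol, by 1.8 kcal/mol.

Over 368 counted pairs, made of 264 reactions of this class, barriers move by 1.9 kcal/mol in the median, gaps by 0.4 kcal/mol, each taken without its sign; in eight of ten pairs the gap moves by 1.0 kcal/mol at most; counted over the 296 pairs whose gap is called in electronic energy: the same order in free energy in 282, the other order in none, too close to call in 14; this pair is one of those counted.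

Turning to a further pair of the class, the gap in electronic energy stands for the gap in free energy, give or take 1.0 kcal/mol in eight cases of ten; a single barrier is another matter: its median move, 1.9 kcal/mol, is at least twice the gap's, 0.4 kcal/mol; these numbers are on the change of the kind of energy alone, not on how true the harmonic treatment is.

This pair's gap moves by 1.8 kcal/mol, beyond the 1.0 kcal/mol that eight of ten keep; the order of the two holds, with the 4-bromophenyl member the lower in electronic energy as in free energy.

How often such an estimate holds was counted on some computed cases of the class; for further cases it may hold less often.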